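I start with the bonds in `C[B:5](C)[C@H:2]1[CH:1]=[CH:9][CH:6]=[C:8]1CC#N>>C[B:5](C)[C@@:8]1(CC#N)[CH:2]=[CH:1][CH:9]=[CH:6]1`: B5-C8 has to form and B5-C2 has to break. The boron takes its two methyl groups along. It leaves C2, the ring carbon that holds a hydrogen, and arrives on C8, the ring carbon that holds the cyanomethyl group. The ring has five carbons. C2 and C8 are joined directly. The ring bonds change as well. C2-C1 rises to a double bond. C6-C9 rises to a double bond. C8-C6 drops to a single bond. C9-C1 drops to a single bond.

The step drawn here, read from left to right, is a [1,5]-sigmatropic shift of a boryl group around a cyclopentadiene ring.

Three things are open for me. How high is the barrier? Which kind of energy am I quoting when I say barrier? From which point on the path do I count it?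

I settle the convention before any number: barriers are counted from the reactant at its lowest located minimum; unless something else is named they are given in electronic energy, in the gas phase, at ωB97M-V/def2-TZVP//B3LYP-D3(BJ)/def2-SVP. For the saddle point, the calculation finds a 7.4 kcal/mol barrier in electronic energy above the reactant at its lowest located minimum at ωB97M-V/def2-TZVP//B3LYP-D3(BJ)/def2-SVP in the gas phase.

Now I walk through the kinds of energy, one at a time. At my first stop I write down a 7.4 kcal/mol barrier in electronic energy with zero-point energy above the reactant at its lowest located minimum at ωB97M-V/def2-TZVP//B3LYP-D3(BJ)/def2-SVP in the gas phase. Going from electronic energy to electronic energy with zero-point energy at B3LYP-D3(BJ)/def2-SVP in the gas phase moves the barrier, counted from the reactant at its lowest located minimum, by 0.0 kcal/mol, which counts as about the same.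

Enthalpy is my next stop, and there I have a 6.9 kcal/mol barrier in enthalpy above the reactant at its lowest located minimum at ωB97M-V/def2-TZVP//B3LYP-D3(BJ)/def2-SVP in the gas phase. Going from electronic energy to enthalpy at B3LYP-D3(BJ)/def2-SVP in the gas phase moves the barrier, counted from the reactant at its lowest located minimum, by 0.5 kcal/mol, which counts as about the same.

The free energy of activation is the difference in free energy between the transition state and the reactant, the quantity that enters a rate. The harmonic treatment gives an 8.4 kcal/mol barrier in free energy (harmonic, 1 atm) above the reactant at its lowest located minimum at ωB97M-V/def2-TZVP//B3LYP-D3(BJ)/def2-SVP in the gas phase. The treatment of the low modes is my next switch, and it brings me to an 8.2 kcal/mol barrier in free energy (low modes after Grimme, 1 atm) above the reactant at its lowest located minimum at ωB97M-V/def2-TZVP//B3LYP-D3(BJ)/def2-SVP in the gas phase. Going from electronic energy to free energy (low modes after Grimme, 1 atm) at B3LYP-D3(BJ)/def2-SVP in the gas phase moves the barrier, counted from the reactant at its lowest located minimum, by 0.8 kcal/mol, which counts as about the same.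

The standard state is the final switch. I note an 8.4 kcal/mol barrier in free energy (harmonic, 1 M) above the reactant at its lowest located minimum at ωB97M-V/def2-TZVP//B3LYP-D3(BJ)/def2-SVP in the gas phase. Beside it I note an 8.2 kcal/mol barrier in free energy (low modes after Grimme, 1 M) above the reactant at its lowest located minimum at ωB97M-V/def2-TZVP//B3LYP-D3(BJ)/def2-SVP in the gas phase.

Now the starting point. This is one molecule, with no partner to approach. The path has a minimum at its reactant end, and I can count from there as well. Counted that way, the saddle point stands at a 7.4 kcal/mol barrier in electronic energy above the minimum at the reactant end of the path at ωB97M-V/def2-TZVP//B3LYP-D3(BJ)/def2-SVP in the gas phase.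

Where does the step lead? The step shows a reaction energy of 2.8 kcal/mol in electronic energy between the minima at the two ends of the path at ωB97M-V/def2-TZVP//B3LYP-D3(BJ)/def2-SVP in the gas phase. The step also shows a reaction energy of 3.6 kcal/mol in electronic energy between the minima at the two ends of the path at B3LYP-D3(BJ)/def2-SVP in the gas phase.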